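Notes to self, one step to keep in my head: `C[B:1](C)[CH2:2]/[CH:3]=[CH:5]/c1ccc(C#N)cc1>>C[B:1](C)[C@@H:5](c1ccc(C#N)cc1)[CH:3]=[CH2:2]`.

The forecaster thought at once of the empty orbital on boron. It reasoned that the boron could slide across the allyl unit through a cyclic arrangement and bind loosely to both end carbons at once. It argued that the empty orbital would keep this bridge bonding the whole way over.

Let me read the drawing slowly. B1 carries two methyl groups and starts on the methylene end C2. C3 and C5 share the double bond, and C5 bears the para-cyanophenyl ring. On the right-hand side, B1 sits on C5, and C2 with C3 makes a terminal vinyl group. C5 ends up with four different groups: hydrogen, B1, the ring and C3. So B1-C5 forms and B1-C2 breaks, while C2-C3 rises to a double bond and C3-C5 drops to a single bond. The ring and its cyano group change no bond of their own.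

Two opposing effects of the ring were expected. The forecaster reasoned that the styrene-like conjugation of the reactant would be lost on the way to the product. That loss should make the step somewhat uphill and should shift the transition state slightly toward product. The forecaster argued that the bridged transition state would carry partial allyl-anion character on the carbon framework. The cyano group should stabilise that charge at C5 and should favour boron contact there. That help was expected to bring the barrier down and to pull the forming bond in. The forecaster concluded that the transition state should be a nearly symmetric bridge sitting centrally on the path. The bond to C2 was expected to be a little longer than the bond to C5. Figures were guessed for the barrier and for both of these lengths.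

The step drawn here, read from left to right, is a 1,3-borotropic shift of an allylboron compound.

Now the calculation. For everything below, energies are given in free energy (low modes after Grimme, 1 atm) at ωB97M-V/def2-TZVP//B3LYP-D3(BJ)/def2-SVP in the gas phase, unless something else is named, and a barrier is counted from the reactant at its lowest located minimum. How high is the climb? On the geometries optimised at B3LYP-D3(BJ)/def2-SVP, the saddle point's and those of the minima on both sides, the barrier in free energy (low modes after Grimme, 1 atm) above the reactant at its lowest located minimum in the gas phase comes to 18.9 kcal/mol at B3LYP-D3(BJ)/def2-SVP, 18.8 kcal/mol at B3LYP-D3(BJ)/6-31G(d), 13.8 kcal/mol at PBE0-D3(BJ)/def2-SVP, 16.1 kcal/mol at ωB97X-D/def2-SVP and 16.1 kcal/mol at ωB97M-V/def2-TZVP. The blind forecast of 14.0 kcal/mol for the barrier in free energy (low modes after Grimme, 1 atm) above the reactant at its lowest located minimum at ωB97M-V/def2-TZVP//B3LYP-D3(BJ)/def2-SVP in the gas phase came out 2.1 kcal/mol too low.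

Two continuum checks come next. Going from the gas phase to the SMD (solvation model based on density) continuum model of toluene at B3LYP-D3(BJ)/def2-SVP, in electronic energy, moves the barrier, counted from the reactant at its lowest located minimum, by 0.2 kcal/mol, which counts as about the same. Going from the gas phase to the SMD (solvation model based on density) continuum model of acetonitrile at B3LYP-D3(BJ)/def2-SVP, in electronic energy, moves the barrier, counted from the reactant at its lowest located minimum, by 0.4 kcal/mol, which counts as about the same. The step as a whole carries a reaction energy of 4.5 kcal/mol in free energy (low modes after Grimme, 1 atm) between the separate, relaxed molecules of the two sides at ωB97M-V/def2-TZVP//B3LYP-D3(BJ)/def2-SVP in the gas phase.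

On to the geometry at the top of the climb. The saddle point has a single imaginary frequency of 262i cm-1. The path runs in one stage. Of the stretching of the two forming and breaking bonds in the imaginary mode, B1-C2 makes up 75%.

Take the bond being made. The product end has a B1-C5 distance of 1.61 Å at the product end of the path, and the saddle point has a B1-C5 distance of 1.78 Å at the transition state. The forecast of 2.10 Å for B1-C5 came out 0.32 Å too long.

Now the bond that goes. The reactant end has a B1-C2 distance of 1.59 Å at the reactant end of the path, and the saddle point has a B1-C2 distance of 1.95 Å at the transition state. The forecast of 2.15 Å for B1-C2 came out 0.20 Å too long. Side by side, B1-C5 at the transition state, 1.78 Å, is shorter than B1-C2, 1.95 Å.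

Last question: where does the saddle point sit between the two ends? For these numbers, the bond orders are of Wiberg's kind, in the IAO basis and the charges are IAO charges, at B3LYP-D3(BJ)/def2-SVP. The saddle point shows a bond order of 0.61 for B1-C5 at the transition state and a bond order of 0.47 for B1-C2. Across the allyl carbons it shows a bond order of 1.38 for C2-C3 and a bond order of 1.16 for C3-C5. B1-C5 stands at 66% of its change in bond order. B1-C2 stands at 53% of its change in bond order. On average the two forming and breaking bonds stand at 59% of their change in bond order. The blind forecast that the transition state would be central holds: the transition state is central.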